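A synthetic chemist starts from the drawing, so begin at the reactant end of the path, where no bond has started to change: `c1ccc([C:5]#[N+:6][CH2-:2])cc1.Fc1ccc([C:3]#[CH:8])cc1>>Fc1ccc([C:3]2=[CH:8][CH2:2][N:6]=[C:5]2c2ccccc2)cc1`. The step drawn here, read from left to right, is a 1,3-dipolar cycloaddition of a nitrile ylide to an alkyne.

Take the left-hand molecule. C5 carries a phenyl ring and is drawn with a triple bond to N6, which bears the positive charge. N6 is joined by a single bond to C2, a methylene end that bears the negative charge. So the chain C5, N6, C2 has its two formal charges on neighbouring atoms. The second molecule is a terminal alkyne: C3 carries a benzene ring with a fluorine on it, C8 carries one hydrogen, and C3-C8 is drawn as a triple bond.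

Now compare the two sides of the arrow. Two bonds form, C5-C3 and C2-C8. On the right, C3-C8 is drawn as a double bond, and the carbon-nitrogen link that held the triple bond is drawn double as well. C2 is now a plain methylene group between N6 and C8. The product is a five-membered ring with both aryl rings still on it.

The drawing gives no energies and no distances, so those have to come from the calculation. In what follows, the level is B3LYP-D3(BJ)/def2-SVP in the gas phase and the energies are given in electronic energy, unless something else is named; a barrier is counted from the complex of the two partners. Also, the bond orders are of Wiberg's kind, in the IAO basis and the charges are IAO charges.

The atom pairs to watch are C5 with C3 and C2 with C8. Along the path, the point at 3% of the stretch of the path in which the bonds change has an electronic energy at B3LYP-D3(BJ)/def2-SVP in the gas phase of 8.8 kcal/mol above the complex of the two partners, with 2.73 Å for C5-C3 (bond order 0.05), 2.79 Å for C2-C8 (0.07).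

Where does the transition state lie? The transition state lies at 27% of the stretch of the path in which the bonds change.

How far have the bond changes come there? Judged by how far the bond changes have come at the transition state, 19% on average (under 40% early, over 60% late), the transition state is early; the per cent of the stretch says where it lies on the way, which is another measure.

How high is the barrier? The climb comes out as a 12.1 kcal/mol barrier at B3LYP-D3(BJ)/def2-SVP in the gas phase, in electronic energy, above the complex of the two partners. Beside it stands a 13.5 kcal/mol barrier at ωB97M-V/def2-TZVP//B3LYP-D3(BJ)/def2-SVP in the gas phase, in electronic energy, above the complex of the two partners. The path has a single stage.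

Back at the transition state, look again at C5 with C3 and at C2 with C8. There, the point at 27% of the stretch of the path in which the bonds change has an electronic energy at B3LYP-D3(BJ)/def2-SVP in the gas phase of 12.1 kcal/mol above the complex of the two partners, with 2.53 Å for C5-C3 (bond order 0.17), 2.41 Å for C2-C8 (0.23).

From the point at 27% of that stretch the energy has 94.1 kcal/mol yet to fall to the minimum at the product end of the path. The step as drawn comes with a -82.0 kcal/mol reaction energy at B3LYP-D3(BJ)/def2-SVP in the gas phase, in electronic energy, between the minima at the two ends of the path.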